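`Br[C:2]#[N+:9][O-:1].COC(=O)[C:7]1=[CH:4]CCC1=O`

Two new bonds form here, C2-C7 and O1-C4, and in the same step C2-N9 goes from a triple bond to a double bond and C7-C4 drops to a single bond. With labels on the reacting atoms, the whole change is `Br[C:2]#[N+:9][O-:1].COC(=O)[C:7]1=[CH:4]CCC1=O>>COC(=O)[C@@:7]12C(=O)CC[C@@H:4]1[O:1][N:9]=[C:2]2Br`.

The first partner is a very small molecule, `Br[C:2]#[N+:9][O-:1]`. It is an unbranched chain of bromine, C2, N9 and O1. The drawing puts a formal plus charge on N9 and a formal minus charge on O1. C2 has only two neighbours, the bromine and N9, and O1 has only one, N9.

The second partner, `COC(=O)C1=CCCC1=O`, is a ketone built on a five-membered ring, with one carbon-carbon double bond in that ring and a methyl ester group on the double bond. With its labels it reads `COC(=O)[C:7]1=[CH:4]CCC1=O`. The two alkene carbons are C7 and C4. C7 carries the methyl ester group and is also bonded to the ketone carbon, so it has no hydrogen. C4 carries one hydrogen and is bonded to a ring methylene group. A second methylene group links that one to the ketone carbon, and the ring is closed.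

The product, `COC(=O)[C@@]12C(=O)CC[C@@H]1ON=C2Br`, has two five-membered rings that share one bond. With its labels it reads `COC(=O)[C@@:7]12C(=O)CC[C@@H:4]1[O:1][N:9]=[C:2]2Br`. One ring is the old carbon ring, and its ketone is unchanged. The other runs from C7 through C2, N9, O1 and C4 and back to C7. The bromine stays on C2, which now has a double bond to N9, and the formal charges are gone from the drawing. C7 keeps the methyl ester group and now has four carbon neighbours: the ester carbon, the ketone carbon, C2 and C4. C4 keeps its hydrogen and its methylene neighbour and now also carries O1.

As drawn, this reaction is a 1,3-dipolar cycloaddition of a nitrile oxide to an alkene; a card of that class is counted over 31 such reactions that we have computed ourselves, each with a path that joins its two ends; all of them pair a nitrile oxide with a cyclic enone, come from parent structures in which the group on the nitrile oxide's carbon and the group on the double-bond carbon beside the carbonyl carbon of the cyclopentenone are varied, and have 13 to 17 non-hydrogen atoms in all. A barrier counts from the separated molecules; all energies are electronic, at ωB97M-V/def2-TZVP//B3LYP-D3(BJ)/def2-SVP in the gas phase. From 7.8 kcal/mol to 14.8 kcal/mol run the middle eight tenths of the card's barriers; the median of all is 11.9 kcal/mol. The card's test on itself: each member is left out in turn and given the median of the others; the mean absolute error is 2.2 kcal/mol, and 58% of the estimates lie within two kcal/mol. The card's estimate for this reaction, made without it, comes to 11.9 kcal/mol. The barrier from the calculation itself is 7.0 kcal/mol. This barrier lies under the lower end of the span in which eight of ten of the card's barriers lie. At 4.9 kcal/mol too high, the estimate's miss is larger than the card's mean error of 2.2 kcal/mol. At the saddle point, C2-C7 measures 2.10 Å to 2.29 Å in eight of ten of the card's reactions, 2.20 Å by the card's estimate and 2.29 Å in the calculation; O1-C4 measures 2.11 Å to 2.58 Å in eight of ten of the card's reactions, 2.41 Å by the card's estimate and 2.18 Å in the calculation. The saddle point is early, judged by how far the bond changes have come.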